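Notes for later, starting from the drawing, with labels on the atoms that take part: `C[c:2]1[n:6][n:5](-c2cccc(C3OCCO3)c2)[c:4](=O)[o:8]1>>C[C:2]#[N+:6][N-:5]c1cccc(C2OCCO2)c1.O=[C:4]=[O:8]`.

C2 carries a methyl group, and that methyl is still on C2 on the product side. N5 carries the aryl group, bonded directly through a benzene ring carbon. On that benzene ring, meta to the nitrogen, sits a dioxolane ring, attached through its acetal carbon, the carbon between its two oxygens. The benzene ring and the dioxolane ring hold no labelled atoms and are drawn alike on both sides of the arrow. C4 carries an exocyclic oxygen as a carbonyl group. O8 has no group of its own: its two neighbours are C2 and C4. N6 also bears no group, and its two neighbours are C2 and N5. None of the five labelled atoms has a hydrogen on it.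

As drawn, from left to right, this step is a loss of carbon dioxide from a 1,3,4-oxadiazol-2(3H)-one to a nitrile imine.

Now the bonds. The heterocycle of the reactant is a five-membered ring holding two carbons, two nitrogens and one oxygen. Going round it by label: C2, N6, N5, C4, O8, and back to C2. Two bonds break, C2-O8 and N5-C4, and both are bonds of that ring. They sit on opposite sides of it and share no atom. Cutting both leaves two pieces, with no bond forming between atoms that were previously unbonded.

One piece is the chain C2, N6, N5, with the methyl group at one end and the aryl group at the other. This is the nitrile imine `C[C:2]#[N+:6][N-:5]c1cccc(C2OCCO2)c1`. Here the bond C2-N6 is drawn as a triple bond, N6 has a formal positive charge and N5 a formal negative charge. N5 and N6 remain bonded to each other. The charges are equal and opposite, and this product is neutral overall, as the reactant is, which is drawn with no formal charges.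

The other piece is C4 with O8 and the carbonyl oxygen, the carbon dioxide `O=[C:4]=[O:8]`. C4-O8 rises to a double bond, and C4 ends up with two double bonds to oxygen. One molecule goes in and two come out.

How far a bond has come means the share that it has made of its change in Wiberg bond order between the path's two ends; energies are electronic, at B3LYP-D3(BJ)/def2-SVP, in the gas phase, counted from the minimum at the reactant end of the path. The barrier comes to 53.6 kcal/mol, the reaction energy to +37.6 kcal/mol. The saddle point has C2-O8 at 2.31 Å (bond order 0.15) and N5-C4 at 1.76 Å (bond order 0.54). The 44 steps of its class, computed alike, have a median of 70% for how far the two breaking bonds have come at the saddle point, and eight of ten lie between 68% and 70%; here it is 70% on the mean: this step lies at the upper edge of that span, within a point of its end. Cut in two at their median reaction energy, +37.1 kcal/mol, these steps stand so: the less uphill half has its saddle points at a median of 70%, the other half at 70%: within a point of each other: in this class the two halves do not part; this step is of the more uphill half. Three classes, computed alike and ordered by their median reaction energies, each with that median and, behind it, the median of how far the bonds have come at its saddle points: a 1,3-dipolar cycloaddition of an azimine to an alkyne, 298 steps: -50.3 kcal/mol, 30%; a 1,3-dipolar cycloaddition of a nitrone to an imine, 39 steps: -12.6 kcal/mol, 44%; this step's class, 44 steps: +37.1 kcal/mol, 70%. In 98 of every 100 steps of this step's class the bond that stands in C2-O8's place is further along at the saddle point than the one in N5-C4's, in 0 the other way round; in 2 the two are level or no call can be made; in this step C2-O8 is the further along. On a next step of this step's class allow for 2 points to either side of the class's median: eight of ten or more of its steps lie within that.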